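`CO[C:8](C)=[C:5]=O.C[CH:9]=[O:7]`

Notes to self on what "the barrier" means for this step. C8 bears a methoxy group and a methyl group, and it is double-bonded to C5, the central ketene carbon, which carries its own oxygen. C9, the aldehyde carbon, bears a methyl group and a hydrogen, and it is double-bonded to O7. The reaction as drawn: `CO[C:8](C)=[C:5]=O.C[CH:9]=[O:7]>>CO[C@@:8]1(C)[C:5](=O)[O:7][C@@H:9]1C`. As drawn, from left to right, this step is a [2+2] cycloaddition of a ketene with a carbonyl compound to a beta-lactone. Reading the drawing: C8-C9 forms and C5-O7 forms. C8-C5 drops to a single bond, and C9-O7 drops to a single bond. The product is drawn with a four-membered ring.

What would the structures alone suggest? The forecaster reasoned that the methoxy group on C8 would donate electron density into that end of the ketene. It reasoned that this would make C8 a better partner for the electrophilic carbon C9, but the premise is mistaken: the methoxy group pushes pi density towards the far carbon, C5, and C8 owes its nucleophilicity to the ketene oxygen. In the forecaster's picture, the methyl group on C8 should add a little more donation. The methyl group on C9 should slightly reduce the electrophilicity of that carbon. A real barrier should remain with no Lewis acid to activate the aldehyde. The donor groups should still keep it below that of a bare ketene with a bare aldehyde.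

For the reaction energy, the forecaster reasoned that two pi bonds would give way to two sigma bonds. It expected the cumulated ketene system to relax into a normal ester carbonyl. That exchange should release energy. The forecaster expected the new small ring to give some of that back. The lost conjugation of the enol ether should temper it further.

Now to energies: what follows is electronic energy at ωB97M-V/def2-TZVP on geometries from B3LYP-D3(BJ)/def2-SVP in the gas phase wherever nothing else is named, with each barrier counted from the separated molecules. The saddle point comes with a barrier of 16.2 kcal/mol in electronic energy above the separated molecules at ωB97M-V/def2-TZVP//B3LYP-D3(BJ)/def2-SVP in the gas phase. The blind forecast of 32.0 kcal/mol for the barrier in electronic energy above the separated molecules at ωB97M-V/def2-TZVP//B3LYP-D3(BJ)/def2-SVP in the gas phase lies 15.8 kcal/mol over the calculated value.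

Same saddle point, four levels: the barrier in electronic energy above the separated molecules in the gas phase, always with the saddle point and the minima on both sides as optimised at B3LYP-D3(BJ)/def2-SVP, comes to 10.8 kcal/mol at B3LYP-D3(BJ)/def2-SVP, 15.7 kcal/mol at B3LYP/6-31G(d), 15.0 kcal/mol at ωB97X-D/def2-SVP and 16.2 kcal/mol at ωB97M-V/def2-TZVP. Going from B3LYP-D3(BJ)/def2-SVP to B3LYP/6-31G(d)//B3LYP-D3(BJ)/def2-SVP, in electronic energy in the gas phase, raises the barrier, counted from the separated molecules, by 5.0 kcal/mol. Likewise, going from B3LYP-D3(BJ)/def2-SVP to ωB97X-D/def2-SVP//B3LYP-D3(BJ)/def2-SVP, in electronic energy in the gas phase, raises the barrier, counted from the separated molecules, by 4.2 kcal/mol.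

Continuum solvent comes last, with two models for each of two solvents. For the first solvent, going from the gas phase to a conductor-like polarizable continuum model of acetonitrile at B3LYP-D3(BJ)/def2-SVP, in electronic energy, moves the barrier, counted from the separated molecules, by 0.5 kcal/mol, which counts as about the same, and going from the gas phase to the SMD (solvation model based on density) continuum model of acetonitrile at B3LYP-D3(BJ)/def2-SVP, in electronic energy, moves the barrier, counted from the separated molecules, by 0.4 kcal/mol, which counts as about the same. For the second solvent, going from the gas phase to a conductor-like polarizable continuum model of toluene at B3LYP-D3(BJ)/def2-SVP, in electronic energy, moves the barrier, counted from the separated molecules, by 0.4 kcal/mol, which counts as about the same, and going from the gas phase to the SMD (solvation model based on density) continuum model of toluene at B3LYP-D3(BJ)/def2-SVP, in electronic energy, moves the barrier, counted from the separated molecules, by 0.7 kcal/mol, which counts as about the same.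

Where does the step end up? The path closes with a reaction energy in electronic energy between the minima at the two ends of the path at ωB97M-V/def2-TZVP//B3LYP-D3(BJ)/def2-SVP in the gas phase that comes to -39.3 kcal/mol. The same minima also give a reaction energy in electronic energy between the minima at the two ends of the path at B3LYP-D3(BJ)/def2-SVP in the gas phase that comes to -35.3 kcal/mol. The separate molecules give a reaction energy in electronic energy between the separate, relaxed molecules of the two sides at ωB97M-V/def2-TZVP//B3LYP-D3(BJ)/def2-SVP in the gas phase that comes to -43.3 kcal/mol. The blind forecast of -26.0 kcal/mol for the reaction energy in electronic energy between the separate, relaxed molecules of the two sides at ωB97M-V/def2-TZVP//B3LYP-D3(BJ)/def2-SVP in the gas phase lies 17.3 kcal/mol over the calculated value.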